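What barrier does the step `c1c(cc(C(F)(F)F)c2[C@](c3[c:2]([O:7][CH2:11][CH:4]=[CH2:8])[cH:9][cH:6][c:1](c3)Cl)(C(Nc21)=O)O)C(F)(F)F>>[CH:4](=[CH2:11])[CH2:8][C@H:9]1[C:2](C([C@]2(c3c(C(F)(F)F)cc(cc3NC2=O)C(F)(F)F)O)=C[C:1](Cl)=[CH:6]1)=[O:7]` have, and how long are its two breaking and forming bonds at the transition state?

The forecaster saw these structures, the bonds that change, the level, the medium and the question, and it saw no number of the calculation. The drawing shows a Claisen rearrangement of an allyl aryl ether.

In the reactant O7 joins the ring carbon C2 to the allyl chain, which runs from C11 through C4 to C8 and has its double bond between C4 and C8. C9 is a ring neighbour of C2 and bears a hydrogen, and C1 bears the chlorine. The other ring neighbour of C2 carries the carbon with the hydroxyl group. In the product C8-C9 forms and C11-O7 breaks. O7-C2 becomes double, as does C4-C11, while C8-C4 falls to a single bond. The ring of the reactant has become a cyclohexadienone.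

The forecaster pictured the allyl group moving from O7 to C9 in one concerted event. It reasoned that the main cost should be the loss of the intact benzene ring, and it expected the product to lie uphill. The forecaster argued that this cost should put the barrier above that of a simple allyl vinyl ether. It judged the chlorine on C1 to have only a small effect. The forecaster thought that the hydroxy oxindole next to O7 might lower the barrier slightly. It reasoned that a contact from the hydroxyl group to O7 should weaken at the transition state, and it thought that this contact might partly persist. The ring with the two trifluoromethyl groups was thought to be too remote to count.

For the lengths, the forecaster reasoned that the transition state should be late in bond breaking relative to bond making. It expected C11-O7 to be substantially stretched and C8-C9 to stay long. The forecaster argued that an uphill step should push the structure toward the product side. It expected the new bond to be somewhat shorter than in aliphatic cases, though the longer of the two.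

The zero is the reactant-side minimum, in gas-phase electronic energy, except where stated. Both energies and geometries come from a neural network potential, OrbMol v2.

This step carries a reaction energy of 9.1 kcal/mol from the first minimum to the last. For its height the calculation returns a barrier that comes to 37.4 kcal/mol; the blind guess of 37.0 kcal/mol for the barrier lies 0.4 kcal/mol under the calculated value. The path was traced from one initial conformer.

GFN2-xTB gave the bond orders, of Wiberg's kind. Within the ring the saddle point shows a C2-C9 bond order of 1.21 in the transition state, a C9-C6 bond order of 1.27 and a C6-C1 bond order of 1.54. The oxygen and the allyl chain carry an O7-C2 bond order of 1.41, a C4-C11 bond order of 1.47 and a C8-C4 bond order of 1.47. The two bonds drawn as forming and breaking have a C8-C9 bond order of 0.33 and a C11-O7 bond order of 0.33.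

Now the distances. The optimised structures give C11-O7 of length 1.43 Å in the path's first minimum and C11-O7 measuring 2.07 Å in the transition state. The forecast of 2.20 Å for C11-O7 is 0.13 Å longer than the calculated value. On the other side of the step stand C8-C9 measuring 1.57 Å at the end of the path and C8-C9 measuring 2.17 Å at the saddle point. The forecast of 2.33 Å for C8-C9 is 0.16 Å longer than the calculated value. The potential was trained to match ωB97M-V/def2-TZVPD. The energy of the saddle point was lowered by three tenths of a kcal/mol, a shift fitted to DFT on related steps.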